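What happens when the ketene `C[C:9](=[C:6]=O)C(C)C` meets the aldehyde `[O:8]=[CH:5]C(F)F`, and how does the ring in `CC(C)[C@]1(C)C(=O)O[C@H]1C(F)F` come to be made?

Let us start with the bonds that have to be made and broken, and take them one at a time. C9-C5 forms and C6-O8 forms. Those are the two new bonds. The old double bonds stay on as bonds: C9-C6 drops to a single bond, and C5-O8 drops to a single bond.

Now read the labels to see which atoms these are. In `CC(C)[C:9](C)=[C:6]=O`, C9 carries a methyl group and an isopropyl group and is doubly bonded to C6, and C6 holds its own oxygen by a second double bond. In `FC(F)[CH:5]=[O:8]`, C5 carries a hydrogen and the difluoromethyl group and is doubly bonded to O8. The carbon that bears the two alkyl groups therefore joins the aldehyde carbon, and the central ketene carbon joins the aldehyde oxygen.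

The product has a four-membered ring with one oxygen in it and a carbonyl group on it. Going round that ring in `CC(C)[C@:9]1(C)[C:6](=O)[O:8][C@H:5]1C(F)F`, you meet C9, C6, O8 and C5. The methyl and isopropyl groups remain on C9, and the difluoromethyl group remains on C5.

That settles the bookkeeping, and your question now divides into several smaller ones. Where on the path does the transition state lie? How high is it? Do C9-C5 and C6-O8 change together or one after the other? And how many stages does the path have?

To answer these we need two conventions. Energies are given in electronic energy at B3LYP-D3(BJ)/def2-SVP in the gas phase, unless something else is named, and a barrier is counted from the complex of the two partners. Also, by bond order is meant the Wiberg bond order in the IAO basis, by charge the IAO charge.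

Begin at the reactant end and look at the two gaps where the new bonds are to stand. In the calculation, at 1% of the stretch of the path in which the bonds change the electronic energy at B3LYP-D3(BJ)/def2-SVP in the gas phase is 11.0 kcal/mol above the complex of the two partners, with C9-C5 at 2.47 Å (bond order 0.09), C6-O8 at 2.56 Å (0.03).

Next, look for the top of the path. On the way along it, the transition state comes at 39% of the stretch of the path in which the bonds change. Judged by how far the bond changes have come, the transition state is early. The summit itself stands at a barrier of 25.9 kcal/mol in electronic energy above the complex of the two partners at B3LYP-D3(BJ)/def2-SVP in the gas phase. Right beside it goes a barrier of 25.8 kcal/mol in electronic energy above the complex of the two partners at ωB97M-V/def2-TZVP//B3LYP-D3(BJ)/def2-SVP in the gas phase.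

Now cross to the product side and look at the same two contacts again, where the four ring atoms are coming into place. On that side, at 77% of the stretch of the path in which the bonds change the electronic energy at B3LYP-D3(BJ)/def2-SVP in the gas phase is 5.4 kcal/mol below the complex of the two partners, with C9-C5 at 1.71 Å (bond order 0.85), C6-O8 at 1.54 Å (0.83).

For the question of sequence, give each new bond its own marker, the place on the path at the middle of its change. Here C9-C5 reaches half of its change at 44% of the stretch of the path in which the bonds change, and C6-O8 reaches half of its change at 54% of that stretch.

One question remains, the number of stages, and for the profile as a whole the path runs in one stage.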